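`C=C[C:3](C(=O)OC)=[N+:5]=[N-:4].C[C:8]#[C:9]CO`

How does the barrier of this ring closure change when I swap the group on C9 of the alkyne, and what else changes along with it?

Good question. Let us begin with the drawing and leave the energies aside for a while. Here is one member of your series, the hydroxymethyl one, with its reacting atoms labelled: `C=C[C:3](C(=O)OC)=[N+:5]=[N-:4].C[C:8]#[C:9]CO>>C=C[C@@:3]1(C(=O)OC)[N:5]=[N:4][C:9](CO)=[C:8]1C`. Read the left-hand side slowly. In `C=C[C:3](C(=O)OC)=[N+:5]=[N-:4]` the carbon C3 carries two groups, the methyl ester and a vinyl group. C3 is joined by a double bond to N5, and N5 by a double bond to the terminal N4. N5 bears the formal positive charge and N4 the negative one. In `C[C:8]#[C:9]CO` the triple bond runs between C8 and C9. C8 carries a methyl group and C9 carries the hydroxymethyl group.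

Now the right-hand side. C3-C8 forms and N4-C9 forms, and these two new bonds close a five-membered ring made of C3, N5, N4, C9 and C8. C3-N5 drops to a single bond, and C8-C9 is drawn as a double bond in the product. C3 now holds the ester group, the vinyl group, N5 and C8. All four members of your series share these changes, and in each of them the reacting atoms form a ring of five atoms at the transition state.

What differs, then? The partner that holds C3 is the same throughout, and C8 keeps its methyl group. Only the group on C9 is swapped, so the change sits directly on an atom that takes up a new bond, and in the product that group stands next to N4. Look at the alkynes side by side. In `C[C:8]#[C:9]C(F)(F)F`, the trifluoromethyl member, a carbon stands on C9, and that carbon holds three fluorines. The hydroxymethyl member also has a carbon on C9, with the oxygen one atom further out. In `C[C:8]#[C:9]OC`, the methoxy member, an oxygen stands directly on C9, and in `C[C:8]#[C:9]SC`, the methylthio member, a sulfur does. That gives two pairs as drawn: two groups joined to C9 through carbon, and two joined through an atom that carries a methyl group on its far side.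

Two questions are open now. How high is the barrier for each group? And which other quantity changes from member to member along with it?

Now the energies: unless the sentence names something else, read every energy as electronic energy at ωB97M-V/def2-TZVP on geometries from B3LYP-D3(BJ)/def2-SVP in the gas phase and every barrier as measured from the separated molecules. How high, then, is each climb? In rising order of the barrier in electronic energy above the separated molecules at ωB97M-V/def2-TZVP//B3LYP-D3(BJ)/def2-SVP in the gas phase: the trifluoromethyl member, 17.8 kcal/mol; the methylthio member, 19.5 kcal/mol, and the hydroxymethyl member, 20.3 kcal/mol, about the same; the methoxy member, 22.4 kcal/mol. Across the series the calculation gives a range of 4.6 kcal/mol between the lowest and the highest value of the barrier in electronic energy above the separated molecules at ωB97M-V/def2-TZVP//B3LYP-D3(BJ)/def2-SVP in the gas phase in the series.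

Take the other quantities one at a time, beginning with the energy of the whole reaction. Does the reaction energy change along with the barrier? In rising order of the reaction energy in electronic energy between the separate, relaxed molecules of the two sides at ωB97M-V/def2-TZVP//B3LYP-D3(BJ)/def2-SVP in the gas phase: the methoxy member, -52.8 kcal/mol; the hydroxymethyl member, -44.2 kcal/mol, and the trifluoromethyl member, -44.2 kcal/mol, about the same; the methylthio member, -43.0 kcal/mol.

Next, the geometry at the saddle point. What length does the new bond at C8 have there? In rising order of the length of C3-C8 at the transition state: the methylthio member, 2.28 Å; the hydroxymethyl member, 2.32 Å, and the trifluoromethyl member, 2.32 Å, about the same; the methoxy member, 2.37 Å. And the new bond at C9, the atom that carries your group? For the pair joined through carbon, the optimised structures have N4-C9 at 2.12 Å at the transition state of the trifluoromethyl member and N4-C9 at 2.13 Å at the transition state of the hydroxymethyl member. For the pair joined through oxygen and sulfur, they have N4-C9 at 2.15 Å at the transition state of the methoxy member and N4-C9 at 2.16 Å at the transition state of the methylthio member.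

Lengths tell only part of it, so let us ask how far the bonds have come. For this, the bond orders are of Wiberg's kind, in the IAO basis, at B3LYP-D3(BJ)/def2-SVP. The transition state is early in all four members. Member by member, on average the two forming bonds stand at 29% of their change in bond order at the transition state of the trifluoromethyl member, and on average the two forming bonds stand at 29% of their change in bond order at the transition state of the hydroxymethyl member. Turning to the other pair, on average the two forming bonds stand at 29% of their change in bond order at the transition state of the methylthio member, and on average the two forming bonds stand at 27% of their change in bond order at the transition state of the methoxy member.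

One last quantity remains: how evenly do the two new bonds grow? The calculation assigns a synchronicity of 0.97 at the transition state of the trifluoromethyl member and a synchronicity of 0.95 at the transition state of the hydroxymethyl member. The other pair has a synchronicity of 1.00 at the transition state of the methylthio member and a synchronicity of 0.94 at the transition state of the methoxy member. Looking at the two bonds separately, N4-C9 and C3-C8 are about equally far along at the transition state of the hydroxymethyl member. Likewise, N4-C9 and C3-C8 are about equally far along at the transition state of the methylthio member. The same goes for the oxygen case: N4-C9 and C3-C8 are about equally far along at the transition state of the methoxy member. Bond by bond in the trifluoromethyl member, C3-C8 stands at 28% of its change in bond order at the transition state of the trifluoromethyl member, and N4-C9 stands at 30% of its change in bond order.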